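What can be read off the drawing before any energy is known? The nitrone `c1ccc([N+:5](=[CH2:1])[O-:4])cc1` carries a phenyl group on N5, and its reacting ends are C1 and O4. The alkyne in one member is `C[C:7]#[C:9]C(F)F` and in the other `C[C:7]#[C:9]CC#N`. Both have a methyl group on C7. What differs is the group on C9, a difluoromethyl group in one member and a cyanomethyl group in the other. That group sits directly on an atom that gains a bond. The reaction as drawn for the difluoromethyl member is `c1ccc([N+:5](=[CH2:1])[O-:4])cc1.C[C:7]#[C:9]C(F)F>>C[C:7]1=[C:9](C(F)F)[O:4][N:5](c2ccccc2)[CH2:1]1`, and the cyanomethyl member is drawn as `c1ccc([N+:5](=[CH2:1])[O-:4])cc1.C[C:7]#[C:9]CC#N>>C[C:7]1=[C:9](CC#N)[O:4][N:5](c2ccccc2)[CH2:1]1`. Two bonds form, C1-C7 and O4-C9. The product holds a ring of five atoms.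

What should the change do? The forecaster reasoned that the barrier would depend mainly on how electron-poor the alkyne would be. It expected two fluorines on the carbon attached to C9 to drain the triple bond effectively. It mistakenly placed the cyano group one carbon further away, though that group too sits on the carbon attached to C9, and so expected it to pull more weakly. The forecaster expected the lower barrier for the difluoromethyl member. Both groups should act only inductively, and the forecaster guessed the size of the gap from that.

Unless the sentence names something else, read every energy as electronic energy at ωB97M-V/def2-TZVP on geometries from B3LYP-D3(BJ)/def2-SVP in the gas phase and every barrier as measured from the complex of the two partners. For the ranking of the two members, the blind forecast that the difluoromethyl member would have the lower barrier holds: the barrier in electronic energy above the complex of the two partners at ωB97M-V/def2-TZVP//B3LYP-D3(BJ)/def2-SVP in the gas phase for the difluoromethyl member, 15.3 kcal/mol, is lower than that for the cyanomethyl member, 16.7 kcal/mol. How wide is the gap? The barrier in electronic energy above the complex of the two partners at ωB97M-V/def2-TZVP//B3LYP-D3(BJ)/def2-SVP in the gas phase of the difluoromethyl member lies 1.4 kcal/mol below that of the cyanomethyl member. The blind forecast of 1.5 kcal/mol for the gap by which the difluoromethyl member would lie below the other, both barriers taken in electronic energy above the complex of the two partners at ωB97M-V/def2-TZVP//B3LYP-D3(BJ)/def2-SVP in the gas phase, came out 0.1 kcal/mol too large, which counts as a hit.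

What has to be known next is how each transition state is built. Charges are IAO charges and bond orders are Wiberg bond orders in the IAO basis, at B3LYP-D3(BJ)/def2-SVP. How far along the path does each one stand? The transition state is early in both members. Does the varied group leave a mark on the atom that carries it? The charge on C9 at the transition state of the cyanomethyl member, -0.01 e, is more positive than that at the transition state of the difluoromethyl member, -0.05 e. And what of C7, the other carbon of the triple bond? The charge on C7 at the transition state of the cyanomethyl member, -0.07 e, is more negative than that at the transition state of the difluoromethyl member, -0.04 e. What of the two forming bonds O4-C9 and C1-C7, and of the charges on O4 and C1? The two members are about the same in the mean share of their change in bond order that the two forming bonds have made, the charge on C1, the charge on O4 and the synchronicity, all at the transition state.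

Where does each path end? The reaction energy in electronic energy between the minima at the two ends of the path at ωB97M-V/def2-TZVP//B3LYP-D3(BJ)/def2-SVP in the gas phase for the cyanomethyl member, -47.0 kcal/mol, and that for the difluoromethyl member, -46.6 kcal/mol, are about the same.

One question remains: how much of the picture hangs on the method used for the energies? The difluoromethyl member has a barrier for the difluoromethyl member of 12.3 kcal/mol in electronic energy above the complex of the two partners at B3LYP-D3(BJ)/def2-SVP in the gas phase. The cyanomethyl member has a barrier for the cyanomethyl member of 13.3 kcal/mol in electronic energy above the complex of the two partners at B3LYP-D3(BJ)/def2-SVP in the gas phase.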